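`CN1CCC(n2cc(-c3noc(-c4cc[c:2]([Br:5])cc4)n3)nn2)CC1.[Cu:6]<-1([N:4]2C(CCC2)=[O:1])<-[NH:3](CC[NH]1C)C`

The organic partner is an aryl bromide, with Br5 on C2 of a benzene ring, an oxadiazole ring para to C2, a triazole ring on the oxadiazole and a methylpiperidine on a triazole nitrogen, and it meets a copper complex in this step: `CN1CCC(n2cc(-c3noc(-c4cc[c:2]([Br:5])cc4)n3)nn2)CC1.[Cu:6]<-1([N:4]2C(CCC2)=[O:1])<-[NH:3](CC[NH]1C)C>>[Cu:6]<-1([N:4]2C(CCC2)=[O:1])([c:2]2ccc(cc2)-c2nc(-c3cn(nn3)C3CCN(CC3)C)no2)([Br:5])<-[NH](C)CC[NH:3]1C`

At the start the two drawn molecules make up a single complex. The neural network potential OrbMol v2 provided both geometries and energies. In the starting complex Cu6 holds dimethylethylenediamine and a deprotonated pyrrolidinone. The ring carbon next to N4 carries the carbonyl oxygen O1, and H3 sits on a nitrogen of the diamine. The aryl halide is not yet bound to Cu6 at the start, and its approach is part of the climb. The step is the cleavage of an aryl-halogen bond at a neutral copper complex, an oxidative addition. As drawn, Cu6-C2 and Cu6-Br5 form, and C2-Br5 breaks.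

The forecaster was given the structures, the type of step, the method and a remark on the start, and no number. The forecaster reasoned that copper with a closed d shell was a poor donor and that reaching the high-valent state was costly, so it looked for an uphill step with a substantial barrier. It counted the anionic pyrrolidinone, held through N4, as a strong donor that raised the filled metal orbitals, and the neutral diamine as a further source of electron density, though one arm might loosen on a crowded metal. The oxadiazole para to C2 also helped, it judged, by lowering the C2-Br5 antibonding orbital and taking up charge flowing from Cu6 onto the ring. Against this it set the stubbornness of bromide beside iodide, the lack of any surroundings to support a polarised saddle point, and the dispersion already gained in the encounter minimum. The new bonds to Cu6, it thought, did not fully repay the broken C2-Br5 bond and the burden of a crowded high-valent centre, which left the product uphill with only a small barrier for return. An uphill step, it reasoned, pointed to a fairly late saddle point, with the carbon already near a normal bond to Cu6 and bromide already drawn onto the metal.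

OrbMol v2 approximates ωB97M-V/def2-TZVPD, and a small network taught at this level on like steps corrected the electronic energies. All three points were computed with paired spins, as a singlet. The zero is the first minimum, in gas-phase electronic energy. The calculation yields a 15.4 kcal/mol barrier. One arrangement and conformer of the partners was followed, and a lower one is not ruled out. The guess for the barrier, 27.0 kcal/mol, lay 11.6 kcal/mol too high. The step ends 8.6 kcal/mol above its start, which leaves a barrier of 6.8 kcal/mol for the way back. The guess for the end minus the start, 9.0 kcal/mol, lay 0.4 kcal/mol too high.

The geometry follows. C2-Br5 reads 2.20 Å at the saddle, against 1.89 Å before the step and 3.04 Å after the step. The guess for C2-Br5 at the transition state, 2.24 Å, came out 0.04 Å too long. Cu6-C2 runs from 2.04 Å at the saddle to 1.90 Å after the step. On Cu6-C2 in the transition state the forecaster named 1.98 Å, which is 0.06 Å too short. At the saddle point Cu6-Br5 is 2.38 Å, after the step 2.35 Å. Around the metal, the angle C2-Cu6-Br5 moves from 59° in the transition state to 91° after the step, and the angle N4-Cu6-C2 goes from 99° at the transition state to 84° after the step. Cu6-N4 moves from 1.97 Å at the transition state to 1.90 Å after the step. Between the two ligands, at the transition state the contact H3···O1 is 1.8 Å; it is 2.0 Å before the step and 2.0 Å after the step. Copper holds one nitrogen of the chelating ligand only loosely at the end of this step.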